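Notes on `[H]/N=[C:7](\C(N)=O)[OH:4].C=[C:2]=[NH:3]>>[H]/N=[C:7](\C(N)=O)[NH:3][C:2](=C)[OH:4]`. Reading the structures as drawn. In `[H]/N=[C:7](\C(N)=O)[OH:4]`, C7 carries three things: the hydroxyl oxygen O4, an imine nitrogen with its hydrogen, and the primary amide carbonyl carbon. In `C=[C:2]=[NH:3]`, C2 is the middle carbon of a cumulated unit, double-bonded on one side to a terminal methylene carbon and on the other to N3, which bears one hydrogen. The product `[H]/N=[C:7](\C(N)=O)[NH:3][C:2](=C)[OH:4]` is one molecule in which N3 bridges C7 and C2, and O4 with its hydrogen sits on C2.

Bookkeeping: N3-C7 forms and C2-O4 forms, while C7-O4 breaks. N3-C2 drops to a single bond. The hydrogen on O4 and the hydrogen on N3 stay where they are, and so do the imine, the amide and the methylene double bond. In effect the hydroxyl group is handed from C7 to C2 while N3 takes its place on C7. The reacting atoms C7, O4, C2 and N3 form a ring of four atoms at the saddle point.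

Questions to carry into the numbers. How long are the two new bonds at the saddle point, and how long is the bond that breaks? How far has each come in bond order? Does the saddle point look like the reactants or like the product? How high is the barrier with a four-membered arrangement like this?

The saddle point and the energies are the RGD1 data set's: electronic energies at B3LYP-D3/TZVP in the gas phase, each side as the set optimised it, each molecule on its own. The set assigned the saddle point to this reaction with a trained classifier and reports no path followed from it at a DFT level. Bond orders (Wiberg, IAO basis) and IAO charges are ours, at B3LYP-D3(BJ)/def2-SVP on the set's geometries.

Geometry of the ring: the optimised saddle point has 1.83 Å for N3-C7 and 1.70 Å for C2-O4 and 1.55 Å for C7-O4 at the transition state. For the bond orders of the two new bonds, the bond order of N3-C7 at the transition state, 0.47, is smaller than that of C2-O4, 0.55. The breaking bond keeps a bond order of 0.71 for C7-O4 at the transition state, and the former double bond of the cumulated unit shows a bond order of 1.42 for N3-C2.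

On how far each has come: N3-C7 has made 42% of its change in bond order, and C2-O4 has made 51% of its change in bond order. For the bond that breaks, C7-O4 has made 34% of its change in bond order. As an overall figure, the three forming and breaking bonds have made 42% of their change in bond order on average. On reactant-like versus product-like: the transition state is central.

Now the energies. The calculation finds a 64.5 kcal/mol barrier above the separate reactants. Comparing the two sides gives a -22.4 kcal/mol reaction energy. For the way back there is a reverse barrier above the product that comes to 86.9 kcal/mol.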